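In `O=C(C[C@@:2]1([Cl:9])[N:7]=[N:3]1)C(F)(F)F>>O=C(C[C:2][Cl:9])C(F)(F)F.[N:7]#[N:3]` the bonds that have to break are C2-N7 and C2-N3, and the right-hand side shows no new connection between two atoms that were apart on the left.

As drawn, from left to right, this step is a loss of dinitrogen from a diazirine to a carbene.

Where do these two bonds stand in the reactant? The molecule `O=C(C[C:2]1([Cl:9])[N:7]=[N:3]1)C(F)(F)F` holds a three-membered ring of C2, N7 and N3. N7 and N3 are joined to each other by a double bond, and each has C2 as its one further neighbour. Both bonds that break belong to this ring, and both end at C2. Neither nitrogen atom carries a hydrogen, and no formal charge is drawn on any atom on either side of the arrow.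

What else does C2 carry? Its other two neighbours are the chlorine atom Cl9 and a methylene carbon, which gives C2 four neighbours in the reactant and no hydrogen.

What lies beyond that methylene carbon? It stands between C2 and a carbonyl carbon, and this carbonyl carbon bears the trifluoromethyl group on its other side. The methylene group, the carbonyl group and the trifluoromethyl group are drawn the same on both sides of the arrow.

What becomes of Cl9? It stays on C2, and the drawing shows that link as a single bond on the left and on the right.

What stands on the right-hand side? There are two molecules where the left had one. N7 and N3 now make up `N#N`, drawn with a triple bond between them and bonded to nothing else. The other molecule is `O=C(C[C:2][Cl:9])C(F)(F)F`, with the ring gone and C2 as the carbene carbon, bearing two neighbours: Cl9 and the methylene carbon.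

In this class one molecule passes through the saddle point; level, geometries and harmonic frequencies: B3LYP-D3(BJ)/def2-SVP; an ideal gas, 298.15 K, 1 atm; barriers count from the reactant at its lowest located minimum.

From electronic to Gibbs free energy a barrier adds three changes: zero-point energy, thermal enthalpy, and entropy times minus the temperature.

34.1 kcal/mol in electronic energy, 32.4 kcal/mol in free energy: a correction of -1.7 kcal/mol.

53 reactions counted for the class: a median correction of -2.1 kcal/mol, four in five between -2.8 kcal/mol and -1.3 kcal/mol; here it lies inside that range.

For a further reaction of the class: its electronic barrier less 2.1 kcal/mol, margin 0.8 kcal/mol: enough in at least four of five counted reactions.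

34.1 kcal/mol less 2.1 kcal/mol leaves 32.0 kcal/mol; computed: 32.4 kcal/mol; the gap, 0.4 kcal/mol, lies inside the margin.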